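`N#Cc1cccc([C:4]#[N+:2][N-:1][CH:7]=[CH2:3])c1`

Which bonds have to be made and broken among C4, N2, N1, C7 and C3 in `N#Cc1cccc([C:4]#[N+:2][N-:1][CH:7]=[CH2:3])c1>>N#Cc1cccc([C:4]2=[N:2][N:1]=[CH:7][CH2:3]2)c1`? As drawn, from left to right, this step is a 1,5-electrocyclisation of an N-vinyl nitrile imine. One bond forms, C4-C3, and no bond breaks outright. All the other changes are changes of bond order within the chain that already links these five atoms.

What is the reactant? It is an open chain of five heavy atoms with a benzene ring at one end. C4 is joined to N2 by a triple bond, and N2 carries a formal positive charge. A single bond leads from N2 to N1, which carries a formal negative charge. N1 bears a vinyl group, whose inner carbon is C7 and whose terminal methylene is C3.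

What sits at the reacting atoms? C4 bears the benzene ring, and a cyano group stands meta to C4 on that ring. C7 bears one hydrogen and C3 two, while N1 and N2 bear none. The cyano group is drawn the same on both sides.

How do the drawn bonds differ? C7-C3 drops to a single bond, and N1-C7 rises to a double bond. C4-N2, a triple bond in the reactant, is a double bond in the product. N1-N2 is drawn as a single bond on both sides.

What is new in the product? C4-C3 closes a five-membered ring of C4, N2, N1, C7 and C3, and the formal charges are gone. C3 is now a ring methylene, C4 keeps the benzene ring, and C7 keeps its hydrogen.

The geometries come from B3LYP-D3(BJ)/def2-SVP; the barriers, electronic energies in the gas phase, count from the reactant at its lowest located minimum. The barrier of this step: 18.2 kcal/mol at M06-2X/def2-TZVP; 13.1 kcal/mol at ωB97M-V/def2-TZVP; the move, -5.1 kcal/mol. The class's own record, 100 steps computed alike: a median move of -4.1 kcal/mol, eight of ten from -5.1 kcal/mol to -3.7 kcal/mol: this step lies at the lower edge of that span. In eight of ten or more of these steps the class's median, added to the barrier at M06-2X/def2-TZVP, gave the barrier at ωB97M-V/def2-TZVP to within 1.0 kcal/mol: on a next step of the class computed alike allow for that much. For this step the sum is 14.1 kcal/mol and the barrier at ωB97M-V/def2-TZVP 13.1 kcal/mol: 1.0 kcal/mol apart, within the allowance; with nothing added the two barriers lie 5.1 kcal/mol apart; this step is one of the 100 steps counted.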